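A: Let us begin with what the forecaster could see. It had the drawn structures, the bonds that change, the level and the medium. It had no number from the calculation.

B: Then lay out the structures.

A: The reactant is `CC(N)NN=O`, with labels `N[CH:8]([NH:6][N:1]=O)[CH3:3]`. C8 bears an amino group, the methyl carbon C3 and N6. N6 is bonded to N1, and N1 belongs to the nitroso group. The products are `[H]/N=C/N` and `CN=O`.

B: Which bonds must change, then?

A: C3-N1 forms. C8-C3 breaks, and so does N6-N1. C8-N6 rises to a double bond. The reacting atoms C3, C8, N6 and N1 make a ring of four atoms at the transition state.

B: What did the forecaster make of that ring?

A: The forecaster pictured a methyl group walking from one end of a three-atom chain to the other. It reasoned that the migrating carbon would have to offer a single lobe to both partners at once. The forecaster thought the overlap should be poor, so that the old carbon-carbon bond would have to give way before the new bond could repay the cost.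

B: Did it see anything that would ease the climb?

A: The forecaster thought the amino group and the growing imine would help somewhat, and it thought the nitroso nitrogen could take up charge. It expected these aids to remove only a part of the cost. Its barrier was expected to lie beyond thermal reach at ordinary temperatures.

B: And the geometry?

A: The forecaster expected the methyl group to sit roughly midway at the saddle point. It reasoned that N6-N1 should only have to stretch from a single bond. The forecaster argued that the position along the path should be central, because it thought the products would not lie strongly below the reactant.

B: Now to the optimised structures. Where does the methyl carbon stand with respect to N1?

A: The saddle point has C3-N1 measuring 2.24 Å at the transition state. The forecast of 2.05 Å for C3-N1 came out 0.19 Å too short.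

B: What is its destination?

A: The path finishes with C3-N1 measuring 1.46 Å at the product end of the path.

B: And the bond that the methyl group leaves?

A: It starts as C8-C3 measuring 1.53 Å at the reactant end of the path, and the calculation finds C8-C3 measuring 2.22 Å at the transition state.

B: Then the nitrogen-nitrogen bond.

A: The starting minimum shows N6-N1 measuring 1.32 Å at the reactant end of the path. The computed saddle point has N6-N1 measuring 1.84 Å at the transition state. On this length, the forecast of 1.85 Å for N6-N1 came out 0.01 Å too long, which counts as a hit.

B: Lengths are one gauge. How far have the bonds come by another?

A: A definition is needed: by bond order is meant the Wiberg bond order in the IAO basis, by charge the IAO charge, at B3LYP-D3(BJ)/def2-SVP. With that, C8-C3 stands at 64% of its change in bond order at the transition state, and N6-N1 stands at 58% of its change in bond order. For the new bond, C3-N1 stands at 35% of its change in bond order.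

B: And C8-N6?

A: The calculation assigns it a C8-N6 bond order of 1.27.

B: How do the three forming and breaking bonds average out?

A: The three forming and breaking bonds have made 52% of their change in bond order on average. As to the position on the path, the blind forecast that the transition state would be central holds: the transition state is central.

B: That leaves the energies. By what convention?

A: Here the level is ωB97M-V/def2-TZVP//B3LYP-D3(BJ)/def2-SVP in the gas phase and the energies are given in electronic energy, unless something else is named; a barrier is counted from the minimum at the reactant end of the path. Across the step the model gives a reaction energy of 11.3 kcal/mol in electronic energy between the minima at the two ends of the path at ωB97M-V/def2-TZVP//B3LYP-D3(BJ)/def2-SVP in the gas phase.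

B: How high is the climb?

A: The saddle point stands for a barrier in electronic energy above the minimum at the reactant end of the path at ωB97M-V/def2-TZVP//B3LYP-D3(BJ)/def2-SVP in the gas phase that comes to 78.1 kcal/mol. The blind forecast of 52.0 kcal/mol for the barrier in electronic energy above the minimum at the reactant end of the path at ωB97M-V/def2-TZVP//B3LYP-D3(BJ)/def2-SVP in the gas phase came out 26.1 kcal/mol too low.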